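Take only what the drawing allows: `O=[C:4]=[C:5](Cl)Cl.CO[C:3]#[C:2]C(F)(F)F>>CO[C:3]1=[C:2](C(F)(F)F)[C:5](Cl)(Cl)[C:4]1=O`. C4 carries a doubly bonded oxygen and is itself doubly bonded to C5, which holds two chlorine atoms. On the other partner, a methoxy group sits on C3 and a trifluoromethyl group on C2, the two carbons of a triple bond. The labels fix which carbon meets which: C5 meets C2, and C4 meets C3. Two bonds form, C5-C2 and C4-C3. C5-C4 drops to a single bond, and C3-C2 is drawn triple on one side and double on the other. The product holds a four-membered ring of C2, C3, C4 and C5. As drawn, from left to right, this step is a [2+2] cycloaddition of a ketene with an alkyne to a cyclobutenone.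

What has to be known next? A barrier is a difference between two energies. What stands at its foot, and which method prices both ends? Does the figure stay put when either of these changes? A figure means something once its terms are stated: energies are given in electronic energy at ωB97M-V/def2-TZVP//B3LYP-D3(BJ)/def2-SVP in the gas phase and a barrier is counted from the separated molecules, unless something else is named. On those terms the saddle point carries a 23.2 kcal/mol barrier above the separated molecules, in electronic energy at ωB97M-V/def2-TZVP//B3LYP-D3(BJ)/def2-SVP in the gas phase.

Is the separated pair the sole place to start from? The two partners also form a complex at the reactant end of the path, and that minimum is a starting point of its own. Counted from there, the same saddle point carries a 26.9 kcal/mol barrier above the complex of the two partners, in electronic energy at ωB97M-V/def2-TZVP//B3LYP-D3(BJ)/def2-SVP in the gas phase. As for the gap between the two zeros, counted from the complex of the two partners the barrier in electronic energy at B3LYP-D3(BJ)/def2-SVP in the gas phase is 6.0 kcal/mol higher than counted from the separated molecules. The depth of the complex is no sharp number here: in a double-zeta basis close partners borrow each other's basis functions, and that lowers both the complex and the transition state by a few kcal/mol against the separated molecules.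

A sceptic then asks what the method itself contributes. Keep the geometries and change the level: one set of structures, the saddle point and the minima on both sides as optimised at B3LYP-D3(BJ)/def2-SVP, gives a barrier in electronic energy above the separated molecules in the gas phase of 16.1 kcal/mol at B3LYP-D3(BJ)/def2-SVP, 21.1 kcal/mol at B3LYP/6-31G(d), 24.2 kcal/mol at ωB97X-D/def2-TZVP and 23.2 kcal/mol at ωB97M-V/def2-TZVP. What does each change amount to against the level of the geometries themselves? In electronic energy in the gas phase, the change from B3LYP-D3(BJ)/def2-SVP to B3LYP/6-31G(d)//B3LYP-D3(BJ)/def2-SVP raises the barrier, counted from the separated molecules, by 5.0 kcal/mol. In electronic energy in the gas phase, the change from B3LYP-D3(BJ)/def2-SVP to ωB97X-D/def2-TZVP//B3LYP-D3(BJ)/def2-SVP raises the barrier, counted from the separated molecules, by 8.1 kcal/mol.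

What remains to be asked is where the step leads. The calculation has a reaction energy that comes to -61.6 kcal/mol between the minima at the two ends of the path, in electronic energy at B3LYP-D3(BJ)/def2-SVP in the gas phase. The step has a reaction energy that comes to -61.5 kcal/mol between the minima at the two ends of the path, in electronic energy at ωB97M-V/def2-TZVP//B3LYP-D3(BJ)/def2-SVP in the gas phase.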